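`[O:6]=[C:1]([CH2:2][C@@H:4]1CCc2c1cc(OC)c(c2)OC)[N:5]1[CH2:7]COC[CH2:3]1`

First, the neighbours of the bond I care about. Nitrogen N5 carries C3 and C7, and both belong to a morpholine ring whose ring oxygen sits opposite the nitrogen. On its third bond N5 holds the carbonyl carbon C1, which has O6 as its carbonyl oxygen and C2 as its remaining substituent. C2 is a methylene, and it links C1 to C4, a ring carbon of an indane. C4 is bonded directly to the benzene ring, which bears methoxy groups on adjacent carbons. Here is the whole thing: `[O:6]=[C:1]([CH2:2][C@@H:4]1CCc2c1cc(OC)c(c2)OC)[N:5]1[CH2:7]COC[CH2:3]1`.

What happens here is a turn around the bond from carbon to nitrogen in a tertiary amide. On the carbon end of C1-N5 sit O6 and C2, on the nitrogen end C3 and C7, and the bonds and the stereocentre at C4 stay as drawn throughout. OrbMol v2 (a neural network potential) provided both geometries and energies.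

The drawing leaves plenty open, and these are my questions. Which of C3 and C7 faces O6 at each stage? Where do those ring carbons go during the turn? Does C1-N5 keep its length? Does N5 keep its shape at the saddle point? Does the chain through C2 sit still, or does it join in? And how much energy does the whole thing take?

Start with the positions. C3 and C7 trade places: C3 is on the side of O6 before the turn, C7 after the turn. Now the torsions that track this. The torsion angle O6-C1-N5-C3 is about -5° before the turn, 60° at the saddle point and about 170° after the turn. The torsion O6-C1-N5-C7 is about -170° before the turn, -62° at the saddle and about 0° after the turn. Picture the middle geometry from the oxygen end. At the transition state both groups on N5 lean toward O6, one on each face of the carbonyl plane.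

Next, lengths and angles. Before the turn C1-N5 is 1.37 Å, at the transition state 1.45 Å, after the turn 1.37 Å. The total of the bond angles around N5 reads about 330° at the saddle point, against 358° before the turn and 359° after the turn. The potential aims to copy ωB97M-V with def2-TZVPD.

Now over to the indane end of the carbonyl. The group joined through C2-C1 turns as well. The torsion C4-C2-C1-O6 reads -4° at the saddle, against about 95° before the turn and about -75° after the turn. C1-C2 passes from 1.51 Å through 1.50 Å at the saddle to 1.51 Å.

Barriers start from the starting minimum, as gas-phase electronic energy, unless noted. The turn costs a 14.1 kcal/mol barrier in electronic energy. The barrier belongs to one starting conformer. Thermal corrections give 13.5 kcal/mol as the free energy of activation at 298 K (low modes treated after Grimme). Last, the balance of the step. End minus start comes to 0.6 kcal/mol in electronic energy, and the two count as level. The free energy of the step at 298 K comes to 0.7 kcal/mol.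

One route stays open in my notes. Just one of the two paths over the top was computed.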